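What the forecaster could see was the pair of drawn structures, the four bonds that change, and the setting of the calculation; what it could not see was any energy, any length or any bond order. The reactant is `N[C@H:4]([NH:8]O)[CH2:5][OH:2]` and the product is `N[C@@H:4]([OH:2])[CH2:5][NH:8]O`. In the reactant C4 carries an amino group and the hydroxylamino nitrogen N8, and the neighbouring methylene carbon C5 carries the hydroxyl oxygen O2. In the product the two groups have changed places. C5-N8 forms and C4-O2 forms, whereas C5-O2 breaks and C4-N8 breaks. The four reacting atoms make up a ring of four atoms at the transition state.

The forecaster reasoned that two single bonds would have to be given up at once while the two new ones were only partly made, and it thought the four-membered bridging arrangement would add to the cost. It expected the barrier to exceed what a single migration would need. The forecaster argued that the amino group on C4 could donate its lone pair as N8 departs, which should ease the transition state. It thought the hydroxylamino nitrogen would be a reasonable bridging atom. The forecaster judged the hydroxyl oxygen to be the poorer bridging partner, and it expected that atom to add more to the cost. From these considerations it guessed its value for the barrier.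

On the position of the transition state, the forecaster reasoned that one carbon-nitrogen and one carbon-oxygen bond would be traded for the same pair. It expected the two sides to lie close in energy, so that the transition state should be central. The forecaster pictured both partial bonds to N8 as stretched to similar lengths. It expected the forming C5-N8 contact to be a little longer than the breaking C4-N8 contact, because the amino donation at C4 should let N8 loosen before it attaches to C5.

The energies are electronic energies at B3LYP-D3/TZVP in the gas phase, each side as the set optimised it: the energies and the saddle point come from the RGD1 data set, which assigned the saddle point to this reaction with a trained classifier and reports no path followed from it at a DFT level. Ours are the bond orders (Wiberg, IAO basis) and the IAO charges, at B3LYP-D3(BJ)/def2-SVP on the set's geometries.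

The geometry comes before the energies. At the saddle point the calculation gives lengths of 1.97 Å for C5-N8 and 2.25 Å for C4-O2 and 1.96 Å for C5-O2 and 2.27 Å for C4-N8 at the transition state. The bond orders describe the same picture from another side: the calculation gives a bond order of 0.41 for C5-N8 and a bond order of 0.25 for C4-N8 for the two contacts of the nitrogen. For the two contacts of the oxygen it gives a bond order of 0.39 for C5-O2 and a bond order of 0.17 for C4-O2. Each bond's share of its change can be set beside these values: C4-N8 has made 77% of its change in bond order, and C5-N8 has made 39% of its change in bond order. On the oxygen side, C5-O2 has made 63% of its change in bond order, and C4-O2 has made 16% of its change in bond order. Averaged over the ring, the four forming and breaking bonds have made 49% of their change in bond order on average. The charges found for the two carbons are a charge of 0.15 e on C4 and a charge of -0.07 e on C5.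

Then the energies. The calculation gives a 75.5 kcal/mol barrier above the reactant. Between the two sides it gives a reaction energy that comes to -6.5 kcal/mol. At this level the calculation puts the two sides further apart in energy than was forecast. For the back reaction it gives a reverse barrier of 82.0 kcal/mol above the product.

The verdicts can now be taken item by item. On the height of the step: the blind forecast of 45.0 kcal/mol for the barrier came out 30.5 kcal/mol too low. On where the saddle point lies between the two sides: the blind forecast that the transition state would be central holds: the saddle point is central. On the forming bond to nitrogen: the blind forecast of 2.08 Å for C5-N8 at the transition state came out 0.11 Å too long, which counts as a hit. On the breaking bond to nitrogen: the forecast of 2.00 Å for C4-N8 came out 0.27 Å too short.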